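Which bonds have to be made and broken in `CC(C)/[C:3](=[C:9](\C)[CH-:10][N+:5]#[C:2]C)[CH3:4]>>CC(C)[C:3](/[C:9](C)=[CH:10]\[N:5]=[CH:2]\C)=[CH2:4]`?

H4-C2 is the bond to make, and H4-C4 is the bond to break. As drawn, from left to right, this step is a [1,6] shift of hydrogen from a methyl group, cis to the dipole on the far carbon of the vinyl group, to the nitrile carbon of a C-vinyl nitrile ylide, giving a 2-azatriene. In the reactant, C2 carries a methyl group and a triple bond to N5, and N5 bears the positive formal charge. A single bond joins N5 to C10, a carbon with one hydrogen and the negative formal charge. C10 is joined to C9, which carries a methyl group and a double bond to C3. C3 carries an isopropyl group and C4, the methyl carbon that holds H4. H4 passes from C4 to C2, and C2 becomes a carbon with one hydrogen. In the drawing, the double bonds change places as well. C4-C3 rises to a double bond, which leaves a methylene end on C3. C9-C10 rises to a double bond, and C3-C9 drops to a single bond. In the product, a double bond joins N5 to C2, and no atom bears a formal charge.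

As its zero a barrier has the reactant at its lowest located minimum; one level serves throughout, B3LYP-D3(BJ)/def2-SVP, and the energies are electronic; nothing was optimised in a solvent model: the gas-phase geometries are kept, and the energy in such a model is computed on them as they are. From the gas phase to a conductor-like polarizable continuum model of toluene this step's barrier goes from 11.9 kcal/mol to 12.5 kcal/mol: the change of medium shifts the barrier by +0.6 kcal/mol. In the class as counted, 166 steps, the barrier shifts by a median of +0.6 kcal/mol, in eight of ten steps by +0.4 kcal/mol to +0.8 kcal/mol; this step is one of the counted; it lies within that span. With a further step of the class in view, the class's rule gives that step's barrier in the conductor-like model of toluene as the one in the gas phase plus 0.6 kcal/mol; the margin on that is 0.2 kcal/mol, the span's greatest distance from the median; such a margin leaves the continuum model's own error aside. Put to this step, the rule gives 11.9 kcal/mol plus 0.6 kcal/mol, or 12.5 kcal/mol: to the tenth the barrier computed in the conductor-like model of toluene; had nothing been added, 0.6 kcal/mol would lie between the two.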